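For the reaction `O=[C:1]=[CH:4]F.C1CCC(C[CH:3]=[O:9])C1>>O=[C:1]1[C@@H:4](F)[C@H:3](CC2CCCC2)[O:9]1`, how far has the step come at its saddle point, and where does that stand among the steps of its class?

C4-C3 forms and C1-O9 forms. C4-C1 drops to a single bond, and C3-O9 drops to a single bond. These four bonds are the whole of the change as drawn, and all of them lie among the atoms C1, C4, C3 and O9. The two reactants are the ketene `O=C=CF` and the aldehyde `O=CCC1CCCC1`, and the product is `O=C1O[C@@H](CC2CCCC2)[C@@H]1F`. As drawn, from left to right, this step is a [2+2] cycloaddition of a ketene with a carbonyl compound to a beta-lactone.

In the ketene, C1 is the middle carbon of the cumulated chain, doubly bonded both to the terminal oxygen and to C4. C4 is the end carbon of that chain and carries one fluorine atom and one hydrogen atom. In the aldehyde, C3 is the carbonyl carbon, doubly bonded to O9, and it carries one hydrogen atom and a methylene group. That methylene group links C3 to a cyclopentane ring, so the ring stands one atom away from the carbonyl carbon. O9 carries no further group.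

Each of the two new bonds joins an atom of the ketene to an atom of the aldehyde: C4 to C3, and C1 to O9. The chain C1, C4, C3, O9 thus closes back on C1. The lactone ring of the product has four members, and the cyclopentane ring keeps its five. In the product, C1 is a carbonyl carbon that still holds the terminal oxygen by a double bond and is singly bonded to C4 and O9. C4 keeps its fluorine and hydrogen atoms, and C3 keeps its hydrogen atom and the methylene group, so the fluorine atom and the cyclopentylmethyl group stand on neighbouring ring carbons. As drawn, C4 and C3 are both stereocentres of the product. Every atom of both reactants appears in the product.

At B3LYP-D3(BJ)/def2-SVP in the gas phase: electronic energies, counted from the complex of the two partners; a bond's progress is the share made of its change in Wiberg bond order between the path's two ends. The barrier comes to 15.4 kcal/mol, the reaction energy to -36.6 kcal/mol. The saddle point has C4-C3 at 2.49 Å (bond order 0.22) and C1-O9 at 1.75 Å (bond order 0.46). The 342 steps of its class, computed alike, have a median of 34% for how far the two forming bonds have come at the saddle point, and eight of ten lie between 29% and 41%; here it is 31% on the mean: this step lies inside that span. Cut in two at their median reaction energy, -30.7 kcal/mol, these steps part so: the more downhill half has its saddle points at a median of 32%, the other half at 36%: 4 points apart, the more downhill half the less far along, but step by step the tie is weak (a correlation of +0.33 between reaction energy and progress; under +0.50): in this class the two halves do not part clearly; this step is of the more downhill half. Three classes, computed alike and ordered by their median reaction energies, each with that median and, behind it, the median of how far the bonds have come at its saddle points: 149 steps of the kind a 1,3-dipolar cycloaddition of a nitrile imine to an alkyne: -107.9 kcal/mol, 15%; this step's own class, 342 steps: -30.7 kcal/mol, 34%; 152 steps of the kind a [1,5]-sigmatropic shift of a silyl group around a cyclopentadiene ring: +1.4 kcal/mol, 51%. Within 7 points of the median of this step's class: there lie eight of ten or more of its steps, and so much a next step of the class has to allow for.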